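Believe nothing that the drawing does not show. In `CCOC(=O)[C:6]1=[CH:7][C:9](=O)[C@H:8]1F` the ester group sits on C6, and C6 is doubly bonded to C7, which bears one hydrogen. C7 is joined to the carbonyl carbon C9. C8 bears the fluorine and one hydrogen, and it closes the four-membered ring by its bonds to C6 and C9. So the carbon with the fluorine has the ester-bearing C6 on one side and the carbonyl carbon C9 on the other.

The reaction as drawn is `CCOC(=O)[C:6]1=[CH:7][C:9](=O)[C@H:8]1F>>CCOC(=O)/[C:6]([CH:7]=[C:9]=O)=[CH:8]\F`. As drawn, from left to right, this step is an electrocyclic ring opening of a cyclobutenone to a vinylketene.

What must change? As drawn, C9-C8 breaks. C9-C7 rises to a double bond. C6-C8 rises to a double bond. C7-C6 drops to a single bond. The ester group and the fluorine stay on their carbons.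

What could one say from these structures alone? The forecaster reasoned that losing the four-membered ring would be a strong driving force. It argued that the stabilised ketene and the polarity that the carbonyl lends to C9-C8 should make this opening easier than that of a ring without the carbonyl. It expected the ester group on C6 to help through conjugation and withdrawal of electron density. It expected a lone pair of the fluorine on C8 to lower the barrier a little further, and it expected contact with the ester group to take a little back. The forecaster judged the step strongly exothermic, and it concluded that the transition state should be early. It pictured opening and rotation as one concerted motion, and it inferred that the path should run in one stage.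

Now the path itself, from the reactant end. Barriers are counted from the minimum at the reactant end of the path; unless something else is named they are given in electronic energy, in the gas phase, at B3LYP-D3(BJ)/def2-SVP. By bond order is meant the Wiberg bond order in the IAO basis, by charge the IAO charge.

How long is C9-C8 partway up the climb? At 26% of the stretch of the path in which the bonds change the electronic energy at B3LYP-D3(BJ)/def2-SVP in the gas phase is 12.7 kcal/mol above the minimum at the reactant end of the path, with C9-C8 at 1.76 Å (bond order 0.77).

Where, then, is the top of the climb? The transition state comes at 58% of the stretch of the path in which the bonds change.

How high is that top? The calculation finds a barrier of 21.9 kcal/mol in electronic energy above the minimum at the reactant end of the path at B3LYP-D3(BJ)/def2-SVP in the gas phase. Beside it stands a barrier of 26.0 kcal/mol in electronic energy above the minimum at the reactant end of the path at ωB97M-V/def2-TZVP//B3LYP-D3(BJ)/def2-SVP in the gas phase. On the height, the blind forecast of 24.0 kcal/mol for the barrier in electronic energy above the minimum at the reactant end of the path at B3LYP-D3(BJ)/def2-SVP in the gas phase was 2.1 kcal/mol too high.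

How far along the stretch must one go for C9-C8 to show half of its change? C9-C8 reaches half of its change at 54% of the stretch of the path in which the bonds change. The blind forecast that the transition state would be early does not hold: judged by how far the bond changes have come, the transition state is central. The forecast that the path would run in one stage holds: along the path the bonds change in one stage.

What remains of C9-C8 beyond the saddle point? At 99% of the stretch of the path in which the bonds change the electronic energy at B3LYP-D3(BJ)/def2-SVP in the gas phase is 8.8 kcal/mol above the minimum at the reactant end of the path, with C9-C8 at 2.46 Å (bond order 0.10). The point at 99% of that stretch is not the path's end: its energy stands 14.9 kcal/mol above the minimum at the product end of the path. The step has a -6.1 kcal/mol reaction energy in electronic energy between the minima at the two ends of the path at B3LYP-D3(BJ)/def2-SVP in the gas phase.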